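`CC(C)(C)[N:5]=[N+:2]=[N-:4].C[C:3]1=[CH:1]C1`

Two bonds have to be made in this case: N5-C3 forms and N4-C1 forms. Nothing is broken outright. The partners are the azide `CC(C)(C)[N:5]=[N+:2]=[N-:4]` and the cyclopropene `C[C:3]1=[CH:1]C1`, and the product is `CC(C)(C)[N:5]1[N:2]=[N:4][C@@H:1]2C[C@:3]12C`. In the azide, N5 carries the tert-butyl group, N2 is the middle nitrogen with the formal positive charge, and N4 is the terminal nitrogen with the formal negative charge. In the cyclopropene, C3 bears a methyl group and C1 bears a hydrogen; the two are joined by the ring's double bond. C3-C1 drops to a single bond in the product, where it is shared by the three-membered ring and the newly closed five-membered ring. In the drawn product N5 and N2 are singly bonded, while N2 and N4 keep a double bond. At the transition state the reacting atoms N5, N2, N4, C1 and C3 form a ring of five atoms.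

The structures leave several matters open. How high does the energy stand along the way? Where on the path does the transition state lie? How long are the two new contacts on either side of it, and do the bond changes come in one stage or in several? None of these can be read from the drawings, and each is taken up below along the computed path, from the reactant end to the product end.

Two conventions are needed for that. For the energies, barriers are counted from the complex of the two partners; unless something else is named they are given in electronic energy, in the gas phase, at B3LYP-D3(BJ)/def2-SVP. For the bonds, by bond order is meant the Wiberg bond order in the IAO basis.

The place to look on the reactant side is the pair of nitrogen-carbon contacts, one at the methyl-bearing carbon and one at the hydrogen-bearing carbon: at 25% of the stretch of the path in which the bonds change the electronic energy at B3LYP-D3(BJ)/def2-SVP in the gas phase is 14.8 kcal/mol above the complex of the two partners, with N5-C3 at 2.37 Å (bond order 0.17), N4-C1 at 2.27 Å (0.20).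

The next question is where the top of the profile is found. According to the calculation, the transition state lies at 33% of the stretch of the path in which the bonds change, and judged by how far the bond changes have come, the transition state is early. The height of the path at that place is a barrier in electronic energy above the complex of the two partners at B3LYP-D3(BJ)/def2-SVP in the gas phase that comes to 15.6 kcal/mol. A single-point evaluation on the same geometries yields a barrier in electronic energy above the complex of the two partners at ωB97M-V/def2-TZVP//B3LYP-D3(BJ)/def2-SVP in the gas phase that comes to 19.9 kcal/mol.

How far along is each contact when it has gone through the middle of its own change? For the bond at the substituted carbon, N5-C3 reaches half of its change at 55% of the stretch of the path in which the bonds change; for the other, N4-C1 reaches half of its change at 47% of that stretch. As to the shape of the whole process, along the path the bonds change in one stage.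

What remains is the product side, where the same two contacts and the energy are again the quantities to inspect: at 73% of the stretch of the path in which the bonds change the electronic energy at B3LYP-D3(BJ)/def2-SVP in the gas phase is 7.5 kcal/mol below the complex of the two partners, with N5-C3 at 1.91 Å (bond order 0.69), N4-C1 at 1.64 Å (0.87).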